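From `CC(=O)[C:9](=[O:5])[NH2:3].O[CH2:1][CH2:10][OH:8]>>CC(=O)[C:9]([OH:5])([NH2:3])[CH2:1]O.[O:8]=[CH2:10]`, C1-C9 and H8-O5 have to form, while C1-C10 and O8-H8 have to break. The class of this step gathers steps that start from two molecules, drawn from a public data set and recomputed alike, in each of which, as here, a carbon-carbon bond forms, a hydrogen-oxygen bond forms, a carbon-carbon bond breaks, a hydrogen-oxygen bond breaks, a carbon-oxygen single bond becomes a double bond and a carbon-oxygen double bond becomes a single bond. In the steps of one class the same bonds change and the same ones share an atom; the members have at most 10 non-hydrogen atoms.

The amide partner is a chain of three carbons: a methyl group, a ketone carbonyl, and the amide carbon C9. C9 carries the double-bonded oxygen O5 and the amino nitrogen N3, and its remaining neighbour is the ketone carbon. The other partner is ethylene glycol, two methylene carbons in a row with one hydroxyl group on each. C1 holds the hydroxyl group that has no label on its oxygen; C10 holds O8, and H8 is the hydrogen on O8. The glycol is pulled apart between its two carbons: C1 takes its hydroxyl group and its two hydrogens across to C9, and H8 crosses from O8 to O5. C10-O8 rises to a double bond, and C10 with its two hydrogens leaves as formaldehyde. C9-O5 drops to a single bond. At the saddle point six of the seven named atoms form a ring, with C1, C9, O5, H8, O8 and C10 in it and N3 outside. The new product has four different groups on C9: O5 with the former H8 as a hydroxyl group, the amino group on N3, the acetyl group, and the hydroxymethyl group through C1.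

Gas phase, electronic energies, barriers from the separated molecules; the geometries come from B3LYP-D3(BJ)/def2-SVP. At M06-2X/def2-TZVP this step's barrier is 73.6 kcal/mol, at ωB97M-V/def2-TZVP 75.4 kcal/mol: a move by +1.8 kcal/mol. Among the 119 steps of its class computed alike the median move is +1.4 kcal/mol; between -0.2 kcal/mol and +2.2 kcal/mol lie eight of ten: this step lies inside that span. Here the allowance outweighs the class's median move, +1.4 kcal/mol; the barrier at ωB97M-V/def2-TZVP of a next step computed alike is estimated by its barrier at M06-2X/def2-TZVP with the class's median added, give or take 1.6 kcal/mol: of the steps counted, eight of ten or more bear that out. This step itself: 73.6 kcal/mol at M06-2X/def2-TZVP against 75.4 kcal/mol at ωB97M-V/def2-TZVP, 1.8 kcal/mol apart; with the median added 75.0 kcal/mol, 0.4 kcal/mol apart: within the allowance. This step belongs to the 119 steps counted.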